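`O=[C:10]1[C@H:5]2[CH:6]=[C:11](F)[C@@H:1]([O:9]1)[C:2](c1cccs1)=[CH:8]2>>O=[C:10]=[O:9].F[c:11]1[cH:6][cH:5][cH:8][c:2](-c2cccs2)[cH:1]1`

`O=[C:10]1[C@H:5]2[CH:6]=[C:11](C(F)(F)F)[C@@H:1]([O:9]1)[C:2](c1cccs1)=[CH:8]2>>O=[C:10]=[O:9].FC(F)(F)[c:11]1[cH:6][cH:5][cH:8][c:2](-c2cccs2)[cH:1]1`

Taken from left to right as drawn, the one reaction is a retro-Diels-Alder loss of carbon dioxide from the bicyclic adduct of a 2-pyrone and an alkyne and so is the other.

The single change between the two structures is the group on C11: a fluorine atom in the fluoro member, a trifluoromethyl group in the trifluoromethyl member. On the left-hand side of each reaction stands one molecule, a bicyclic lactone. Its six-membered carbocycle runs C1, C2, C8, C5, C6, C11, with double bonds at C6-C11 and C8-C2, and a bridge of O9 and the carbonyl carbon C10 spans C1 and C5. On the right-hand side stand two molecules: carbon dioxide, made up of C10, O9 and the carbonyl oxygen, and a benzene ring built from the six carbons of the carbocycle, bearing the changed group and a thiophene ring. Two bonds break, C5-C10 and C1-O9, and no bond joins atoms that were apart on the left-hand side. O9-C10 rises to a double bond. C5-C6, C5-C8, C11-C1 and C1-C2, single bonds on the left-hand side, are bonds of the benzene ring on the right-hand side, as are C6-C11 and C8-C2. On the left-hand side the changed group sits on C11, an atom of the bonds C6-C11 and C11-C1, directly next to C1, where C1-O9 breaks, and two bonds from C5, where C5-C10 breaks. On the right-hand side it stands on the benzene ring at C11, with C1 between C11 and C2, the carbon bearing the thiophene ring.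

Structures are not part of the comparison: reactants and products are those of B3LYP-D3(BJ)/def2-SVP, and so are the harmonic frequencies; which member has the lower, that is the more negative, reaction energy is said only for differences above 1.0 kcal/mol; right-hand side less left-hand side, taken between the separate, relaxed molecules of the two sides: that is either member's reaction energy; neither the level nor the medium changes: each number is a reaction energy at B3LYP-D3(BJ)/def2-SVP in the gas phase; free energy is meant at 298.15 K, with each molecule as an ideal gas at 1 atm; two product molecules have more free motion than the one reactant had, and only the free energy counts that gain of entropy.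

The fluoro member has a reaction energy of -49.6 kcal/mol in electronic energy, the trifluoromethyl member one of -46.1 kcal/mol; the difference comes to 3.5 kcal/mol, and the lower value belongs to the fluoro member.

In free energy, -63.1 kcal/mol is computed as the reaction energy of the fluoro member, -60.3 kcal/mol as that of the trifluoromethyl member, so that the fluoro member lies 2.8 kcal/mol lower.

On paper, the trifluoromethyl member's reaction forwards and the fluoro member's backwards add up to an exchange, whose energy is the trifluoromethyl member's reaction energy less the fluoro member's.

The fluoro member's reaction energy shifts by -13.5 kcal/mol between electronic energy and free energy; the trifluoromethyl member's shifts by -14.2 kcal/mol; with its sign, the difference is +3.5 kcal/mol before and +2.8 kcal/mol after the change, 0.7 kcal/mol apart.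

For 326 pairs from 245 reactions of the class, one reaction energy shifts by 13.4 kcal/mol and a pair's difference by 0.4 kcal/mol (median sizes); in eight pairs out of ten the difference changes by 0.8 kcal/mol at most; a lower member is named in electronic energy in 247 pairs; in free energy that member stays lower in 213, gives way in none, and the call is too close in 34; that count includes this pair.

For a pair of the class that was not counted, take the difference in free energy to be its value in electronic energy: within 0.8 kcal/mol of that value eight times out of ten; in 213 of the 247 ranked pairs the lower member stays the same; one reaction energy alone shifts by 13.4 kcal/mol in the median, at least double the 0.4 kcal/mol of a difference; agreement between the two settings is counted; the accuracy of the harmonic treatment is a separate matter.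

The rule, applied to this pair, misses by 0.7 kcal/mol, within the 0.8 kcal/mol allowed; the fluoro member stays the lower member, in electronic energy and in free energy.

How often such an estimate holds was counted on some computed cases of the class; for further cases it may hold less often.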